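The forecaster could see the drawn structures, the bonds that change, and the method and medium that apply. It could see no energy, no distance and no bond order. The starting material is `C=[C:9]([O:6]C)[N:1](O)[NH2:7]`: the carbon C9 of a terminal alkene carries a methoxy group through O6 and a nitrogen, N1. N1 in turn bears a hydroxyl group and the amino nitrogen N7, and H7 is one of the hydrogens on N7. The products are methanol, `C[OH:6]`, and the fragment `[H]/[O+]=[N+:1](/[C-:9]=C)[NH-:7]`, which is drawn with formal charges on four atoms. Three bonds are written as changing. O6-H7 forms. C9-O6 breaks. N7-H7 breaks. The hydrogen therefore travels from the amino nitrogen to the methoxy oxygen while that oxygen leaves the carbon, all inside one molecule.

The forecaster reasoned that no outside acid or base helps this elimination. It thought the leftover fragment should be poorly stabilised, since its charges are strongly separated. The forecaster argued that nitrogen should give up its proton reluctantly. It reasoned that the ether oxygen would be a poor taker of that proton until its bond to carbon had largely gone. Pulling an alkoxide off a vinyl carbon was expected to be costly. The forecaster judged that the push from the double bond and from the lone pair on N1 would not make up for the charge separation. From all this it expected a high barrier. The forecaster reasoned that an energetically costly step should have a transition state that looks like the products. At such a saddle point the bond from nitrogen to hydrogen should be strongly stretched, and the new bond from oxygen to hydrogen should already be close to its length in methanol.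

Now to the geometry of the calculated saddle point, where the reacting atoms form a ring of five. The new bond to hydrogen comes out as O6-H7 measuring 1.10 Å at the transition state, against O6-H7 measuring 0.98 Å at the product end of the path. On that distance, the blind forecast of 1.15 Å for O6-H7 at the transition state is 0.05 Å longer than the calculated value and counts as a hit. The bond being given up starts as N7-H7 measuring 1.03 Å at the reactant end of the path, and the calculation gives N7-H7 measuring 1.46 Å at the transition state. On that distance, the forecast of 1.35 Å for N7-H7 is 0.11 Å shorter than the calculated value and counts as a hit. For the leaving group, the calculation gives C9-O6 measuring 1.37 Å at the reactant end of the path and C9-O6 measuring 1.96 Å at the transition state.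

How far have the bonds come at this point? A word on definitions is needed: the bond orders are of Wiberg's kind, in the IAO basis and the charges are IAO charges, at B3LYP-D3(BJ)/def2-SVP. By that count, O6-H7 has covered 71% of the way to its product bond order at the transition state, and N7-H7 has covered 71% of the way to its product bond order. For the bond to the leaving oxygen, C9-O6 has covered 66% of the way to its product bond order. The calculation also finds that at the transition state, O6-H7, C9-O6 and N7-H7 are about equally far along, with a synchronicity of 0.98 at the transition state. As for the course of the reaction, the path runs in one stage, and along the path O6-H7 and N7-H7 change together. The link between N1 and C9, drawn single on both sides, shows an N1-C9 bond order of 1.45 at the transition state. On the placement of the saddle point, the blind forecast that the transition state would be late holds: the saddle point is late.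

What remains is the cost. For the energies, the level is M06-2X/def2-TZVP//B3LYP-D3(BJ)/def2-SVP in the gas phase and the energies are given in electronic energy, unless something else is named; a barrier is counted from the minimum at the reactant end of the path. From end to end the calculation gives a reaction energy of 50.3 kcal/mol in electronic energy between the minima at the two ends of the path at M06-2X/def2-TZVP//B3LYP-D3(BJ)/def2-SVP in the gas phase. The climb to the saddle point comes out as a 65.4 kcal/mol barrier in electronic energy above the minimum at the reactant end of the path at M06-2X/def2-TZVP//B3LYP-D3(BJ)/def2-SVP in the gas phase. On the height, the blind forecast of 45.0 kcal/mol for the barrier in electronic energy above the minimum at the reactant end of the path at M06-2X/def2-TZVP//B3LYP-D3(BJ)/def2-SVP in the gas phase lies 20.4 kcal/mol under the calculated value.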